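Put yourself in the forecaster's seat, with nothing but the drawn structures to go on. The forecaster thought at once of a ring of four atoms that expels dihydrogen. The forecaster pictured the hydrogen on carbon and the hydrogen on oxygen as placed to meet each other, so it assumed that no turning about a bond would be needed.

Let me show you what the drawing itself says. The reactant is `CN(N)/N=[CH:3]/[OH:6]`, and the products are `CN(N)N=[C:3]=[O:6]` and `[H][H]`. C3 carries H3, and O6 carries H6. Between reactant and products, C3-H3 breaks, O6-H6 breaks, and H6-H3 forms. The atoms C3, H3, H6 and O6 make up the ring of four.

How high did the forecaster put the barrier? The forecaster reasoned that a small ring would force bent partial bonds with poor overlap, so it expected an expensive saddle point. It thought that the carbon would have no good orbital to steady a hydrogen leaving with hydride character. It also thought that the amino-bearing nitrogen would give lone-pair density toward the growing cumulated system, and that this would trim the cost somewhat.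

And the look of the saddle point? The forecaster expected a late one. It reasoned that carbon should be the poorer site for a hydrogen to leave, so it expected the bond from carbon to hydrogen to be considerably stretched. The hydrogen on oxygen was thought to go more readily, as a proton would, so the forecaster expected the bond from oxygen to hydrogen to be stretched less.

Now you may turn to the calculation, and geometry comes before energy. The saddle point shows 1.03 Å for H6-H3 and 1.39 Å for C3-H3 and 1.36 Å for O6-H6 at the transition state. How much bonding sits behind these lengths? A word on definitions: the charges are IAO charges and the bond orders are of Wiberg's kind, in the IAO basis, at B3LYP-D3(BJ)/def2-SVP on the data set's geometries. The calculation gives a C3-H3 bond order of 0.40 at the transition state, an O6-H6 bond order of 0.23 and an H6-H3 bond order of 0.28. On the share of change in each: C3-H3 has made 56% of its change in bond order, and O6-H6 has made 74% of its change in bond order. By this measure, the guess that O6-H6 would be stretched less than C3-H3 does not hold. For the new bond, H6-H3 has made 28% of its change in bond order. Over the three of them, on average the three forming and breaking bonds stand at 53% of their change in bond order. Is the picture of a proton meeting a hydride visible in the charges? The calculation gives H6 with a charge of 0.34 e and H3 with a charge of -0.02 e.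

Next you need energies, and with them a convention: unless something else is named, an energy here is an electronic energy at B3LYP-D3/TZVP in the gas phase, and a barrier is counted from the reactant as the data set optimised it on its own. The saddle point and the energies, at B3LYP-D3/TZVP, come from the RGD1 data set, which assigned the saddle point to this reaction with a trained classifier and reports no path followed from it at a DFT level; ours, on the data set's geometries, are the bond orders and charges, at B3LYP-D3(BJ)/def2-SVP. For the climb the calculation gives a 79.9 kcal/mol barrier in electronic energy at B3LYP-D3/TZVP in the gas phase (above the reactant as the data set optimised it on its own). Between the two sides it gives a reaction energy of 15.3 kcal/mol in electronic energy at B3LYP-D3/TZVP in the gas phase (between the molecules of the two sides, each as the data set optimised it on its own). For the way back it gives a reverse barrier of 64.6 kcal/mol in electronic energy at B3LYP-D3/TZVP in the gas phase (above the separate products, each as the data set optimised it on its own).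

That leaves the verdicts, item by item. On the barrier: the blind forecast of 70.0 kcal/mol for the barrier in electronic energy at B3LYP-D3/TZVP in the gas phase (above the reactant as the data set optimised it on its own) was 9.9 kcal/mol too low. On the position of the saddle point: the blind forecast that the transition state would be late does not hold: this is a central transition state. On the bond from carbon to hydrogen: the blind forecast of 1.50 Å for C3-H3 at the transition state was 0.11 Å too long, which counts as a hit. On the bond from oxygen to hydrogen: the forecast of 1.28 Å for O6-H6 was 0.08 Å too short, which counts as a hit.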